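Question: what barrier does the step `COC[NH2+:3][BH3-:7].C1C[C:1](=[O:5])CCO1>>COC[NH:3][BH2:7].C1C[CH:1]([OH:5])CCO1` have, and how far does that number differ from level to level on one set of geometries?

Start with the groups on the reacting atoms. In the left-hand molecule, N3 carries two hydrogens, one of them H3, along with a methoxymethyl group and the boron B7. B7 carries three hydrogens, one of them H7. As drawn, N3 bears a formal positive charge and B7 a formal negative one. The other molecule is a six-membered ring with one ring oxygen and a carbonyl group. Its carbonyl carbon C1 has a methylene group on each side and is double-bonded to O5.

Reading across the arrow, the B7-H7 and H3-N3 bonds break, while the new H7-C1 and H3-O5 bonds form. C1-O5 drops to a single bond. On the right, N3 and B7 are drawn neutral, the methoxymethyl group is still on N3, and C1 carries the former H7 and a hydroxyl group made of O5 and the former H3. Both hydrogens leave neighbouring atoms of one molecule and arrive on neighbouring atoms of the other.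

The step drawn here, read from left to right, is a transfer of two hydrogens from an amine borane to a carbonyl group.

The saddle point and the minima on both sides were optimised at B3LYP-D3(BJ)/def2-SVP in gas phase. The other two levels are single points on those geometries. In this answer, unless the sentence names something else, read every energy as electronic energy at B3LYP-D3(BJ)/def2-SVP in the gas phase and every barrier as measured from the separated molecules.

What does leaving the geometry's own level do to the barrier? For the level that comes next, from B3LYP-D3(BJ)/def2-SVP to B3LYP/6-31G(d)//B3LYP-D3(BJ)/def2-SVP the barrier, counted from the separated molecules, rises by 9.0 kcal/mol; both barriers are in electronic energy in the gas phase. Turning to the third level, from B3LYP-D3(BJ)/def2-SVP to M06-2X/def2-TZVP//B3LYP-D3(BJ)/def2-SVP the barrier, counted from the separated molecules, rises by 4.0 kcal/mol; both barriers are in electronic energy in the gas phase.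

How high, then, is the barrier itself at each level? Taken in that same order, level after level on the same structures (the saddle point and the minima on both sides, from B3LYP-D3(BJ)/def2-SVP), the barrier in electronic energy above the separated molecules in the gas phase reads 1.9 kcal/mol at B3LYP-D3(BJ)/def2-SVP, 10.9 kcal/mol at B3LYP/6-31G(d) and 5.9 kcal/mol at M06-2X/def2-TZVP.

Now the two ends of the step: how far apart in energy do the two sides lie? At the geometry's own level, the calculation finds a reaction energy of -19.4 kcal/mol in electronic energy between the separate, relaxed molecules of the two sides at B3LYP-D3(BJ)/def2-SVP in the gas phase. The next set of single points gives a reaction energy of -16.8 kcal/mol in electronic energy between the separate, relaxed molecules of the two sides at B3LYP/6-31G(d)//B3LYP-D3(BJ)/def2-SVP in the gas phase. The third set gives a reaction energy of -22.8 kcal/mol in electronic energy between the separate, relaxed molecules of the two sides at M06-2X/def2-TZVP//B3LYP-D3(BJ)/def2-SVP in the gas phase.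

One question remains, and it returns to the geometry's own level: where does the barrier stand when the two molecules start out as a complex? The step then has a 12.3 kcal/mol barrier in electronic energy above the complex of the two partners at B3LYP-D3(BJ)/def2-SVP in the gas phase. Set against the count from the separated molecules, counted from the complex of the two partners the barrier in electronic energy at B3LYP-D3(BJ)/def2-SVP in the gas phase is 10.4 kcal/mol higher than counted from the separated molecules. Keep basis-set superposition in mind: with a double-zeta basis, partners that sit close use each other's basis functions, so the complex and the saddle point both come out a few kcal/mol too low relative to the separated molecules.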